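Student: How high is the barrier when `C/C=C/N` and `C=CNC` join to give `C=CC(N)C(C)NC`, and what does the transition state look like?

Tutor: Let me begin with someone who saw only the drawings. The forecaster thought at once of a four-centre exchange, in which one sigma bond and one pi bond would be traded for two new sigma bonds. The forecaster reasoned that such an exchange in a small ring would be intrinsically costly. It reasoned further that the two carbons meant to join would be mismatched in charge, so the transition state should gain little polar help. The forecaster judged that the methyl groups would add somewhat to the cost. The barrier was therefore expected to sit in the upper range for exchanges of this kind. The forecaster assumed that no one-sided polar pull would act, so the bond changes should be fairly even. The transition state was expected to be central. Both nitrogen-carbon distances were expected to be of like partial length, with the breaking one a shade the shorter.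

Now read the structures yourself. The labelled reaction is `C/[CH:6]=[CH:1]/N.C=[CH:9][NH:3]C>>C=[CH:9][CH:1](N)[CH:6](C)[NH:3]C`. C9 carries the methylamino nitrogen N3 in one reactant, and C1 carries the amino group in the other, with C6 bearing a methyl group. Between reactants and product, C9-C1 forms, N3-C6 forms and N3-C9 breaks. C1-C6 drops to a single bond. The atoms C9, N3, C6 and C1 make a ring of four at the transition state, and the terminal double bond next to C9 is drawn the same on both sides.

What does that ring look like in the calculation? The geometry it gives has 1.78 Å for C9-C1 and 1.96 Å for N3-C6 and 1.52 Å for N3-C9 at the transition state. On the two bonds to nitrogen: N3-C6 at the transition state, 1.96 Å, is longer than N3-C9, 1.52 Å.

To ask how far each bond has changed we need a yardstick: by bond order is meant the Wiberg bond order in the IAO basis, by charge the IAO charge, at B3LYP-D3(BJ)/def2-SVP on the data set's geometries. With that in hand, the calculation gives a bond order of 0.65 for C9-C1 at the transition state and a bond order of 0.89 for N3-C9. On the shares of change: C9-C1 has made 64% of its change in bond order, and N3-C6 has made 47% of its change in bond order. For the breaking bond, N3-C9 has made 23% of its change in bond order. The bond changes are thus less even than the forecaster expected. Over the three, on average the three forming and breaking bonds stand at 45% of their change in bond order. The calculation also gives a synchronicity of 0.76 at the transition state.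

Then come the energies, and a word on convention belongs here: what follows is electronic energy at B3LYP-D3/TZVP in the gas phase wherever nothing else is named, with each barrier counted from the separate reactants, each as the data set optimised it on its own. The RGD1 data set reports no path followed from this saddle point at a DFT level; it assigned the saddle point to this reaction with a trained classifier; the energies, at B3LYP-D3/TZVP, are the set's own, and the bond orders and charges are ours, at B3LYP-D3(BJ)/def2-SVP on the set's geometries. For the forward direction the calculation gives a barrier in electronic energy at B3LYP-D3/TZVP in the gas phase (above the separate reactants, each as the data set optimised it on its own) that comes to 64.8 kcal/mol. Between the two sides it gives a reaction energy of -11.2 kcal/mol in electronic energy at B3LYP-D3/TZVP in the gas phase (between the molecules of the two sides, each as the data set optimised it on its own). For the way back it gives a reverse barrier in electronic energy at B3LYP-D3/TZVP in the gas phase (above the product as the data set optimised it on its own) that comes to 76.0 kcal/mol.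

That leaves the verdicts, item by item. On the barrier: the blind forecast of 45.0 kcal/mol for the barrier in electronic energy at B3LYP-D3/TZVP in the gas phase (above the separate reactants, each as the data set optimised it on its own) came out 19.8 kcal/mol too low. On the place of the transition state: the blind forecast that the transition state would be central holds: this is a central transition state. On the forming bond to nitrogen: the blind forecast of 2.05 Å for N3-C6 at the transition state came out 0.09 Å too long, which counts as a hit. On the breaking bond to nitrogen: the forecast of 1.95 Å for N3-C9 came out 0.43 Å too long.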